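What can be read off the drawing, with nothing computed yet? In `O=c1o[cH:2][c:5](-c2ccccc2)[cH:7][cH:1]1.CS[C:8]#[CH:9]>>CS[C:8]1=[CH:9][C@@H:1]2C(=O)O[C@H:2]1[C:5](c1ccccc1)=[CH:7]2` the six-membered lactone ring `O=c1[cH:1][cH:7][c:5](-c2ccccc2)[cH:2]o1` takes up the alkyne `[CH:9]#[C:8]SC`. Two bonds form, C1-C9 and C2-C8. C1 stands next to the carbonyl carbon, C2 stands next to the ring oxygen, and the phenyl group sits on C5, between C2 and C7. In the drawn product C5 and C7 are joined by a double bond, as are C8 and C9. The methylthio group sits on C8, an atom that gains a bond. The other member, `O=c1o[cH:2][c:5](-c2ccccc2)[cH:7][cH:1]1.[CH:9]#[CH:8]>>O=C1O[C@H:2]2[C:5](c3ccccc3)=[CH:7][C@@H:1]1[CH:9]=[CH:8]2`, carries hydrogen on C8 and is otherwise the same.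

What should a sulfur group on that carbon do? The forecaster reasoned that the ester carbonyl would pull density out of the ring. It reasoned that C1 would then be the electrophilic end (a mistake, as the carbonyl makes the far end, C2, the electrophilic one), and that the alkyne would have to supply electrons. The bare alkyne of the hydrogen member was expected to be a poor partner, with no way to polarize. The forecaster argued that a lone pair on sulfur would donate into the alkyne and make C9 the nucleophilic end. C8 should carry the positive character of any uneven bond formation. The forecaster expected the methylthio member to have the clearly lower barrier, and it guessed a size for the gap.

Energies are given in electronic energy at ωB97M-V/def2-TZVP//B3LYP-D3(BJ)/def2-SVP in the gas phase, unless something else is named, and a barrier is counted from the separated molecules. On the direction, the blind forecast that the methylthio member would have the lower barrier holds: the barrier in electronic energy above the separated molecules at ωB97M-V/def2-TZVP//B3LYP-D3(BJ)/def2-SVP in the gas phase for the methylthio member, 19.4 kcal/mol, is lower than that for the hydrogen member, 21.4 kcal/mol. The blind forecast of 4.0 kcal/mol for the gap by which the methylthio member would lie below the other, both barriers taken in electronic energy above the separated molecules at ωB97M-V/def2-TZVP//B3LYP-D3(BJ)/def2-SVP in the gas phase, came out 2.0 kcal/mol too large, which counts as a hit.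

What, then, does the change on C8 do to the barrier? The barrier in electronic energy above the separated molecules at ωB97M-V/def2-TZVP//B3LYP-D3(BJ)/def2-SVP in the gas phase of the methylthio member lies 2.0 kcal/mol below that of the hydrogen member. How far does this hang on the level? The barrier in electronic energy above the separated molecules at B3LYP-D3(BJ)/def2-SVP in the gas phase for the methylthio member, 14.7 kcal/mol, is lower than that for the hydrogen member, 17.6 kcal/mol. And where does each step end? The reaction energy in electronic energy between the separate, relaxed molecules of the two sides at ωB97M-V/def2-TZVP//B3LYP-D3(BJ)/def2-SVP in the gas phase for the methylthio member, -43.4 kcal/mol, is lower than that for the hydrogen member, -41.7 kcal/mol.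

Where on the path do the transition states stand? The calculation finds that the transition state is early in both members. How are the bond changes to be counted? The bond orders are of Wiberg's kind, in the IAO basis and the charges are IAO charges, at B3LYP-D3(BJ)/def2-SVP. The methylthio group sits on C8, and C8 is one end of C2-C8. Does C1-C9 keep pace with that bond in this member? At the transition state of the methylthio member, C1-C9 and C2-C8 are about equally far along. How evenly do the two members change their bonds? The synchronicity at the transition state of the methylthio member, 1.00, is larger than that at the transition state of the hydrogen member, 0.89. What of the forming bonds on average, and of the charges on the reacting atoms? The two members are about the same in the mean share of their change in bond order that the two forming bonds have made, the charge on C1, the charge on C2 and the charge on C8, all at the transition state.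

The remaining reacting atom is C9, the alkyne carbon that carries hydrogen in both members. In the calculation, the charge on C9 at the transition state of the hydrogen member, -0.18 e, is more positive than that at the transition state of the methylthio member, -0.23 e.

Does the charge on C9 at the transition state go along with the barrier here?

In this pair the lower barrier in electronic energy above the separated molecules at ωB97M-V/def2-TZVP//B3LYP-D3(BJ)/def2-SVP in the gas phase goes with the more negative charge on C9 at the transition state.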